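`Brc1ccc(/[CH:9]=[CH:3]/[CH2:2][B:8]2OCCO2)cc1>>Brc1ccc([C@H:9]([CH:3]=[CH2:2])[B:8]2OCCO2)cc1`

`C[Si](C)(C)O/[CH:9]=[CH:3]/[CH2:2][B:8]1OCCO1>>C[Si](C)(C)O[C@H:9]([CH:3]=[CH2:2])[B:8]1OCCO1`

The pair shown is made of two reactions of a single class: from left to right as drawn, a 1,3-borotropic shift of an allylboron compound each time.

A single change separates the two structures: the group on C9, which is 4-bromophenyl in the 4-bromophenyl member and trimethylsiloxy in the trimethylsiloxy member. On the left-hand side of each reaction stands an open chain of three carbons, C9, C3 and C2, with a double bond between C9 and C3. C2 is a methylene carbon and carries B8, the boron atom of a five-membered ring that also holds two oxygen atoms and two carbon atoms. On the right-hand side stands an isomer in which C9 is a saturated carbon carrying the boron ring, the varied group and a vinyl group made of C3 and C2. In both members, B8-C9 forms, B8-C2 breaks, C2-C3 rises to a double bond and C3-C9 drops to a single bond. The varied group stands directly on C9, an atom whose bonds change, on the left-hand side and on the right-hand side alike. In the 4-bromophenyl member, a ring carbon is the atom bonded to C9, and the bromine stands further off, on the ring carbon opposite. In the trimethylsiloxy member, an oxygen atom is bonded to C9, and the silicon with its three methyl groups stands further off, on that oxygen.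

For both members the reaction energy is taken between the reactant and the product, each at its lowest located minimum, right-hand side less left-hand side; the structures of reactants and products were optimised once, at B3LYP-D3(BJ)/def2-SVP, and both levels use them; lower means further towards the negative; at 1.0 kcal/mol or less apart, two reaction energies are too close to call; the reaction energies compared are electronic ones, for the gas phase. Taken at B3LYP/def2-SVP, the reaction energy is 8.2 kcal/mol in the 4-bromophenyl member's case and 9.9 kcal/mol in the trimethylsiloxy member's, so that the 4-bromophenyl member lies 1.7 kcal/mol lower. The 4-bromophenyl member has a reaction energy of 6.1 kcal/mol at B3LYP-D3(BJ)/def2-SVP, the trimethylsiloxy member one of 8.5 kcal/mol, so that the 4-bromophenyl member lies 2.4 kcal/mol lower. The difference, the trimethylsiloxy member's reaction energy less the 4-bromophenyl member's, is itself a reaction energy: that of a formal exchange, the trimethylsiloxy member's reaction run forwards and the 4-bromophenyl member's run backwards. Putting B3LYP-D3(BJ)/def2-SVP in place of B3LYP/def2-SVP shifts the 4-bromophenyl member's reaction energy by -2.1 kcal/mol and the trimethylsiloxy member's by -1.4 kcal/mol; that takes the difference from +1.7 kcal/mol to +2.4 kcal/mol: a change of 0.7 kcal/mol. For 89 pairs from 90 reactions of the class, one reaction energy shifts by 2.2 kcal/mol and a pair's difference by 1.5 kcal/mol (median sizes); in eight pairs out of ten the difference changes by 2.3 kcal/mol at most; a lower member is named at B3LYP/def2-SVP in 69 pairs; at B3LYP-D3(BJ)/def2-SVP that member stays lower in 67, gives way in none, and the call is too close in 2; this pair was itself counted. If a further pair from the class is to be judged, estimate the difference at B3LYP-D3(BJ)/def2-SVP by the one at B3LYP/def2-SVP; eight times out of ten the two lie within 2.3 kcal/mol; of the 69 ranked pairs the ranking survives in 67; the 1.5 kcal/mol of a difference compares with 2.2 kcal/mol for a reaction energy on its own: larger, though not double; the accuracy of either level is not what these counts test. Carried over unchanged, this pair's difference would be off by 0.7 kcal/mol, within the 2.3 kcal/mol allowed; the ranking is the same both times: the 4-bromophenyl member lies lower at B3LYP/def2-SVP and at B3LYP-D3(BJ)/def2-SVP.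

How often such an estimate holds was counted on some computed cases of the class; for further cases it may hold less often.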